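In `[N-:7]=[N+:9]=[O:6].C[C:8](C)=[CH:3]Oc1ccccc1>>C[C:8]1(C)[O:6][N:9]=[N:7][C@@H:3]1Oc1ccccc1`, the alkene carbon C8 carries two methyl groups, and its partner C3 carries one hydrogen and the phenoxy group, attached through its oxygen. As drawn, from left to right, this step is a 1,3-dipolar cycloaddition of nitrous oxide to an alkene. Nitrous oxide is a chain of three atoms: O6 at one end, N9 in the middle with the formal positive charge, and N7 at the other end with the formal negative charge. Two bonds form, one at each end of that chain. The oxygen end connects to the dimethyl-substituted carbon, and O6-C8 forms. The nitrogen end connects to the carbon with the phenoxy group, and N7-C3 forms. In the same step, O6-N9 drops to a single bond, and so does the alkene bond C8-C3. The product `C[C:8]1(C)[O:6][N:9]=[N:7][C@@H:3]1Oc1ccccc1` has a new five-membered ring, closed by the two new bonds. C8 now bears O6 and its two methyl groups as well as C3, while C3 bears N7, its hydrogen and the phenoxy oxygen, and is drawn as a stereocentre with one defined configuration.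

Electronic energies in the gas phase, barriers from the separated molecules; both levels on geometries from B3LYP-D3(BJ)/def2-SVP. 30.4 kcal/mol at B3LYP/def2-SVP, 24.3 kcal/mol at B3LYP-D3(BJ)/def2-SVP: this step's barrier moves by -6.1 kcal/mol between the two. Among the 284 steps of its class computed alike the median move is -5.6 kcal/mol; between -6.5 kcal/mol and -4.7 kcal/mol lie eight of ten: this step lies inside that span. For a next step computed alike, put the B3LYP-D3(BJ)/def2-SVP barrier at the B3LYP/def2-SVP barrier plus the class's median, allowance 0.9 kcal/mol: no fewer than eight of ten counted steps lay within the allowance. On this step itself the barrier at B3LYP/def2-SVP lies 6.1 kcal/mol from the one at B3LYP-D3(BJ)/def2-SVP; the median added brings it to 24.8 kcal/mol, 0.5 kcal/mol away: within the allowance. This step is itself among the 284 steps counted.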